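Student: How high is the barrier of this step, `C(O)[C@H]1C[C@@H]1Cn1cnc2c(NC(c3ccc(cc3)-[c:6]3[n:3][n:10][c:9](C)[n:1][n:5]3)=O)ncnc21.C1C[CH:11]=[CH:2]1>>c1cc([C@:6]23[C@@H:11]4[C@@H:2](CC4)[C@:9]([N:1]=[N:5]2)([N:10]=[N:3]3)C)ccc1C(=O)Nc1ncnc2c1ncn2C[C@H]1C[C@@H]1CO`, and how long are the two forming bonds at the saddle point?

Tutor: The forecaster thought that the four ring nitrogens would strongly lower the acceptor orbital of the tetrazine. It reasoned that this should bring the barrier down for an unactivated alkene as well. The forecaster saw the drawings, the changing bonds, the method and what was asked, and no number.

Let us read the drawing before going on with that reasoning. Read left to right, the step is a cycloaddition of an alkene to a tetrazine, as far as the bicycle that still holds nitrogen. The substrate holds a six-membered ring of four nitrogens and two carbons. C9 carries a methyl group, and C6 carries an aryl ring. The cyclobutene brings the double bond C11-C2. Two bonds form, C6-C11 and C9-C2. In the product C11-C2 becomes single, N1-N5 and N3-N10 rise to double bonds, and N5-C6, C6-N3, C9-N1 and C9-N10 drop to single bonds.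

Now back to the forecaster's weighing. The forecaster expected the bent framework of the cyclobutene to need less distortion than an open alkene. It thought the methyl group would raise the barrier slightly. It expected the aryl group to withdraw slightly and to lose conjugation as C6 pyramidalised. The forecaster judged that these effects would largely cancel. The forecaster assumed that dispersion contacts between the two molecules would also lower the electronic barrier. For the geometry, it reasoned that a clearly exothermic step would keep both forming bonds long. It expected C9-C2 to be the shorter of the two. The forecaster reasoned that C9 had no conjugation to give up and should pyramidalise earlier. The forecaster expected the aryl-bearing C6 to keep its conjugation longer and to resist closure.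

Now to the numbers. The origin of both geometries and energies is OrbMol v2, a neural network potential. The potential imitates ωB97M-V with def2-TZVPD. A small network taught on similar steps at the potential's target DFT level corrected geometries and energies alike. For what comes next, energies are gas-phase electronic energy, counted from the separate molecules. The computation gives an 8.8 kcal/mol barrier. The blind forecast of 11.0 kcal/mol for the barrier proved 2.2 kcal/mol too high. For the step as a whole, the energies show a reaction energy that comes to -29.4 kcal/mol between the separated, relaxed molecules of the two sides. The barrier comes from a single initial conformer.

Next come the bonds themselves, and here GFN2-xTB yielded both the charges and the Wiberg bond orders. The product has C6-C11 of length 1.55 Å at the end of the path and a C9-C2 distance of 1.54 Å at the path's end. Around C6, the ring of the substrate shows an N5-C6 bond order of 1.23 at the transition state and a C6-N3 bond order of 1.24. Around C9 stand a C9-N1 bond order of 1.22 and a C9-N10 bond order of 1.23. The two nitrogen-nitrogen bonds show an N1-N5 bond order of 1.54 and an N3-N10 bond order of 1.54. Between the alkene carbons the computation finds a C11-C2 bond order of 1.52. The two forming bonds carry a C9-C2 bond order of 0.32 and a C6-C11 bond order of 0.27. The optimised structure shows a C6-C11 separation of 2.18 Å in the transition state. The forecast of 2.27 Å for C6-C11 turned out 0.09 Å too long. Set side by side, C6-C11 in the transition structure, 2.18 Å, is longer than C9-C2, 2.11 Å. The blind guess of 2.21 Å for C9-C2 at the saddle proved 0.10 Å too long.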